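What do I read off this step, and what margin do I keep on a further step of its class?

Take it from the structures, and look at what sits on and next to the reacting atoms in the step as drawn: `[CH2:3]=[O+:2][O-:1].COC(=O)[C:8]1=[CH:7]CCC1=O>>COC(=O)[C@@:8]12C(=O)CC[C@@H:7]1[CH2:3][O:2][O:1]2`. The step drawn here, read from left to right, is a 1,3-dipolar cycloaddition of a carbonyl oxide to an alkene. The carbonyl oxide is a chain of three atoms: C3 carries two hydrogens and a double bond to O2, O2 bears the formal positive charge, and the terminal oxygen O1 bears the formal negative charge. The alkene partner is a five-membered carbon ring that holds the double bond C7-C8. C8 carries a methyl ester group and is bonded in the ring to a ketone carbon. C7 carries one hydrogen and is bonded in the ring to a methylene group. The product side shows one molecule with two fused five-membered rings. The new bonds are C3-C7 and O1-C8, so two bonds form and no bond breaks. C3-O2 drops to a single bond, and C7-C8 drops to a single bond. The new ring runs through C7, C3, O2, O1 and C8, and both formal charges are gone.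

One set of geometries, optimised at B3LYP-D3(BJ)/def2-SVP, serves both levels; all energies are electronic energies in the gas phase; reaction energies are differences between the separate, relaxed molecules of the two sides. At B3LYP-D3(BJ)/def2-SVP this step's reaction energy is -58.6 kcal/mol; at B3LYP-D3(BJ)/def2-TZVP it is -51.0 kcal/mol; that is a shift of +7.6 kcal/mol. Within the class, over 241 counted steps, shifts run from +6.5 kcal/mol to +8.1 kcal/mol in eight cases of ten, with a median of +7.1 kcal/mol; not among those counted, this step lies inside that span. As to a further step of the class, add 7.1 kcal/mol to the value at B3LYP-D3(BJ)/def2-SVP, and the result estimates its reaction energy at B3LYP-D3(BJ)/def2-TZVP, with a margin of 1.0 kcal/mol, as far as that span reaches from the median; it is the shift's spread that the margin measures: how near either level comes to the true value is another matter. For this step the rule yields -58.6 kcal/mol plus 7.1 kcal/mol, that is -51.5 kcal/mol, against -51.0 kcal/mol at B3LYP-D3(BJ)/def2-TZVP, 0.5 kcal/mol away, inside the margin. This step's reaction energy is better taken from ωB97M-V/def2-TZVP, which on the same geometries gives -62.8 kcal/mol.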